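In `COc1ccccc1[C@@:9]1(C(F)(F)F)[CH2:8][C:7](=O)[O:6]1>>COc1ccccc1[C:9](C(F)(F)F)=[O:6].O=[C:7]=[CH2:8]`, the bonds C8-C9 and O6-C7 have to break, C8-C7 rises to a double bond and C9-O6 rises to a double bond. The step drawn here, read from left to right, is a [2+2] cycloreversion of a beta-lactone to a ketene and a carbonyl compound. The starting molecule is built on a four-membered ring of C9, C8, C7 and O6, held by the single bonds C8-C9, C8-C7, O6-C7 and C9-O6. Each of the four bonds that change is a bond of this ring, and no new bond joins two atoms that stand apart in the lactone. C7 is the carbonyl carbon of the lactone: it carries an oxygen outside the ring by a double bond, and this oxygen bears no label. C8 is a methylene carbon with two hydrogens, placed between C7 and C9. O6 is the ring oxygen, joined to C7 and to C9. C9 is a quaternary carbon and, as drawn, a stereocentre: its four different substituents are O6, C8, a trifluoromethyl group and a benzene ring. That benzene ring has a methoxy group on the carbon next to the one bonded to C9. The trifluoromethyl group and the aryl ring have no bond that changes, and both stay on C9. Two separate molecules leave the ring. One is an aryl trifluoromethyl ketone, with O6 as its carbonyl oxygen on C9, which now has three substituents and is no stereocentre. The other is ketene, in which C8 keeps its two hydrogens and C7 keeps its carbonyl oxygen.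

Both barriers are electronic energies in the gas phase, counted from the reactant at its lowest located minimum, on geometries from B3LYP-D3(BJ)/def2-SVP. 61.8 kcal/mol at M06-2X/def2-TZVP, 62.8 kcal/mol at ωB97M-V/def2-TZVP: this step's barrier moves by +1.0 kcal/mol between the two. That move has a median of +0.7 kcal/mol in its class (164 steps computed alike) and runs from +0.1 kcal/mol to +1.6 kcal/mol in eight of ten: this step lies inside that span. What to allow for on a next step of this class computed alike: 0.9 kcal/mol around the barrier at M06-2X/def2-TZVP with the class's median added, as in eight of ten or more of these steps. For this step the sum is 62.5 kcal/mol and the barrier at ωB97M-V/def2-TZVP 62.8 kcal/mol: 0.3 kcal/mol apart, within the allowance; taken as it is, the barrier at M06-2X/def2-TZVP misses that at ωB97M-V/def2-TZVP by 1.0 kcal/mol; this step is itself among the 164 steps counted.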